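The dipole `Br[C:6]#[N+:1][O-:4]` is a linear chain of three reacting atoms: C6 carries the bromine, N1 stands in the middle with a formal positive charge, and O4 ends the chain with a formal negative one. Its partner `CC/[CH:3]=[CH:9]/[N+](=O)[O-]` is a trans alkene, with an ethyl group on C3 and a nitro group on C9. In the product `CC[C@@H:3]1[O:4][N:1]=[C:6](Br)[C@H:9]1[N+](=O)[O-]` the bond C6-C9 forms and the bond O4-C3 forms. The triple bond C6-N1 becomes a double bond, C9-C3 drops to a single bond, and the reacting atoms lie in a ring of five atoms.

From the structures the forecaster expected a cycloaddition in one stage with unequal progress of the new bonds. The forecaster reasoned that the nitro group should lower the empty orbital of the alkene, and that the filled orbital of the dipole would interact with it. The bromine was expected to be mildly withdrawing and to slow the dipole slightly. The forecaster concluded that the barrier would be fairly small for a cycloaddition. For the reaction energy, the forecaster argued that a pi bond and a weak dipolar system would be traded for two sigma bonds and a ring with little tension, so that a large release of energy should result.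

One convention is needed ahead of the energies: what follows is electronic energy at ωB97M-V/def2-TZVP on geometries from B3LYP-D3(BJ)/def2-SVP in the gas phase wherever nothing else is named, with each barrier counted from the separated molecules. For the saddle point the calculation gives a barrier of 9.2 kcal/mol in electronic energy above the separated molecules at ωB97M-V/def2-TZVP//B3LYP-D3(BJ)/def2-SVP in the gas phase. The blind forecast of 12.0 kcal/mol for the barrier in electronic energy above the separated molecules at ωB97M-V/def2-TZVP//B3LYP-D3(BJ)/def2-SVP in the gas phase was 2.8 kcal/mol too high. On the overall energy change: the blind forecast of -45.0 kcal/mol for the reaction energy in electronic energy between the separate, relaxed molecules of the two sides at ωB97M-V/def2-TZVP//B3LYP-D3(BJ)/def2-SVP in the gas phase was 9.2 kcal/mol too high.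

The quoted barrier also depends on the starting point of the count. The two partners form a complex on their approach, and from that minimum the same saddle point shows a barrier of 15.0 kcal/mol in electronic energy above the complex of the two partners at ωB97M-V/def2-TZVP//B3LYP-D3(BJ)/def2-SVP in the gas phase. At the level of the geometries, counted from the complex of the two partners the barrier in electronic energy at B3LYP-D3(BJ)/def2-SVP in the gas phase is 7.2 kcal/mol higher than counted from the separated molecules. Keep basis-set superposition in mind: with a double-zeta basis, partners that sit close use each other's basis functions, so the complex and the saddle point both come out a few kcal/mol too low relative to the separated molecules.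

The remaining variable is the level of theory applied to the fixed geometries: on the geometries optimised at B3LYP-D3(BJ)/def2-SVP, the saddle point's and those of the minima on both sides, the barrier in electronic energy above the separated molecules in the gas phase comes to 4.8 kcal/mol at B3LYP-D3(BJ)/def2-SVP, 9.5 kcal/mol at B3LYP/6-31G(d), 2.3 kcal/mol at B3LYP-D3(BJ)/6-31G(d), 7.5 kcal/mol at PBE0-D3(BJ)/def2-TZVP and 9.2 kcal/mol at ωB97M-V/def2-TZVP. Against the geometry's own level the shifts go in both directions. With the dispersion term left out, in electronic energy in the gas phase, the change from B3LYP-D3(BJ)/def2-SVP to B3LYP/6-31G(d)//B3LYP-D3(BJ)/def2-SVP raises the barrier, counted from the separated molecules, by 4.7 kcal/mol. With it kept, in electronic energy in the gas phase, the change from B3LYP-D3(BJ)/def2-SVP to B3LYP-D3(BJ)/6-31G(d)//B3LYP-D3(BJ)/def2-SVP lowers the barrier, counted from the separated molecules, by 2.5 kcal/mol. Finally, in electronic energy in the gas phase, the change from B3LYP-D3(BJ)/def2-SVP to PBE0-D3(BJ)/def2-TZVP//B3LYP-D3(BJ)/def2-SVP raises the barrier, counted from the separated molecules, by 2.6 kcal/mol.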